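`[Rh+2:4]<-1<-2<-3<-4(<-[c]5(C)[c]1(C)[c-]4([c]2([c]35C)C)C)(<-[n:2]1c2ccccc2ccc1-c1[cH:1]c(n2c(cc(C)n2)n1)O)[O:5]C(=[O:6])C`

The organic partner is a quinoline bound to Rh4 through its ring nitrogen N2, and the carbon beside N2 carries a fused pyrazolopyrimidine with a methyl group and a hydroxyl group. Here is the step: `[Rh+2:4]<-1<-2<-3<-4(<-[c]5(C)[c]1(C)[c-]4([c]2([c]35C)C)C)(<-[n:2]1c2ccccc2ccc1-c1[cH:1]c(n2c(cc(C)n2)n1)O)[O:5]C(=[O:6])C>>[Rh+2:4]<-1<-2<-3<-4<-5([c:1]6c(O)n7nc(C)cc7nc6-c6[n:2]1c1c(cccc1)cc6)(<-[O:5]=C(C)[OH:6])<-[c-]1(C)[c]2(C)[c]3([c]4([c]51C)C)C`

The drawing shows a metalation of an aromatic carbon by rhodium, with the proton passed to a bound carboxylate. In the drawing Rh4-C1 and H1-O6 form while C1-H1 breaks. In the starting complex Rh4 bears pentamethylcyclopentadienyl and acetate, and C1 sits between the quinoline-bearing carbon and the hydroxyl-bearing carbon. At the start C1 touches Rh4, although the drawing gives no bond. The system carries one positive charge in all, and the counterion was left out. Opening the carboxylate chelate comes before this step and is not in the barrier. The neural network potential OrbMol v2 gave both energies and geometries.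

The forecaster saw the structures, the kind of step and a remark on the starting form, and no number. It reasoned that the overall positive charge kept rhodium electrophilic, while N2 anchored the heteroaryl group for a metallacycle to form at C1. With the contact at C1 in place, it counted part of the approach cost as paid, leaving mainly the transfer of H1 to the pendant oxygen O6 through a ring-shaped arrangement. The hydroxyl-bearing neighbour made C1 nucleophilic, which pointed to an early, electrophilic-leaning saddle point, though crowding from the hydroxyl and the quinoline and the twist toward planarity added some strain, and it settled on a moderate barrier. For the final form it weighed a strong rhodium-aryl bond and a chelate against the lost rhodium-acetate bond, with acetic acid held through O5 and perhaps a further contact for its proton, and it called the exchange almost balanced, tilted a little downhill. At the saddle point it pictured Rh4-C1 almost formed and C1-H1 clearly stretched, with the hydrogen shared but still nearer carbon.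

OrbMol v2 approximates ωB97M-V/def2-TZVPD, and a small network trained at that level on like steps corrected its electronic energies. Electronic energies hold no zero-point energy, and a hydrogen moves in this step. Counting starts at the starting form, in gas-phase electronic energy. The step crosses a barrier of 3.9 kcal/mol. The barrier belongs to a single initial conformer. The guess for the barrier, 13.0 kcal/mol, turned out 9.1 kcal/mol too high. The second minimum sits 7.8 kcal/mol below the first. The guess of -2.0 kcal/mol for end minus start turned out 5.8 kcal/mol too high.

On to the bonds. Rh4-C1 comes to 2.17 Å at the top of the barrier, against 2.39 Å in the starting form and 2.05 Å in the final form. On Rh4-C1 at the transition state the forecaster gave 2.20 Å, which is 0.03 Å too long. In the starting form C1-H1 is 1.10 Å, at the top of the barrier 1.27 Å. The guess for C1-H1 at the transition state, 1.33 Å, came out 0.06 Å too long. At the top of the barrier H1-O6 is 1.35 Å, in the final form 0.99 Å. At the top of the barrier the angle C1-H1-O6 comes to 178°. Rh4-O5 comes to 2.10 Å at the top of the barrier, against 2.06 Å in the starting form and 2.18 Å in the final form. The angle O5-Rh4-C1 is 95° at the top of the barrier. The angle N2-Rh4-C1 moves from 76° at the top of the barrier to 78° in the final form.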